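`c1ccc([N+:5]([BH3-:7])=[CH2:3])cc1`

The bond to break is B7-H7 and the bond to make is H7-C3, as the drawing of the step shows: `c1ccc([N+:5]([BH3-:7])=[CH2:3])cc1>>c1ccc([N:5]([BH2:7])[CH3:3])cc1`. Read from left to right, H7 starts on boron and ends on C3. Both of these atoms are neighbours of N5, and N5 carries the phenyl ring on both sides. On the left, N5 bears a plus charge and B7 a minus charge; on the right, neither atom bears a charge. C3-N5 is drawn double on the left and drops to a single bond on the right. Boron starts with three hydrogens and ends with two, while C3 starts with two and ends with three. The step drawn here, read from left to right, is a hydride shift from boron to carbon in the Lewis adduct of a borane and an imine. The step starts from the Lewis adduct of the borane and the imine, and the B-N bond stays; this calculation treats that adduct alone, in the gas phase.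

Anyone who makes molecules for a living has two plain questions here. How high is the barrier for carrying H7 across from B7 to C3? And how much does that figure change from one level to another? The saddle point and the minima on both sides were optimised at B3LYP-D3(BJ)/def2-SVP, and every other level here is a single-point energy on those same structures. What follows is electronic energy at B3LYP-D3(BJ)/def2-SVP in the gas phase wherever nothing else is named, with each barrier counted from the reactant at its lowest located minimum.

I want the corrections in front of me ahead of the figures themselves. The first alternative changes both the functional and the basis set. Going from B3LYP-D3(BJ)/def2-SVP to PBE0-D3(BJ)/def2-TZVP//B3LYP-D3(BJ)/def2-SVP, in electronic energy in the gas phase, lowers the barrier, counted from the reactant at its lowest located minimum, by 1.8 kcal/mol. The second alternative changes the functional and keeps the basis set of the structures. Going from B3LYP-D3(BJ)/def2-SVP to ωB97X-D/def2-SVP//B3LYP-D3(BJ)/def2-SVP, in electronic energy in the gas phase, moves the barrier, counted from the reactant at its lowest located minimum, by 0.2 kcal/mol, which counts as about the same. The third keeps that new functional and changes the basis set. Going from B3LYP-D3(BJ)/def2-SVP to ωB97X-D/def2-TZVP//B3LYP-D3(BJ)/def2-SVP, in electronic energy in the gas phase, moves the barrier, counted from the reactant at its lowest located minimum, by 0.1 kcal/mol, which counts as about the same.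

So how high does H7 have to climb on its way from B7 to C3? Keeping the structures of the saddle point and of the minima on both sides as B3LYP-D3(BJ)/def2-SVP gave them, the barrier in electronic energy above the reactant at its lowest located minimum in the gas phase is 26.8 kcal/mol at B3LYP-D3(BJ)/def2-SVP, 25.0 kcal/mol at PBE0-D3(BJ)/def2-TZVP, 26.6 kcal/mol at ωB97X-D/def2-SVP and 26.9 kcal/mol at ωB97X-D/def2-TZVP.

What remains is the energy balance between the two ends, the structure with H7 on B7 and the structure with the former H7 on C3. The calculation gives a reaction energy of -31.8 kcal/mol in electronic energy between the separate, relaxed molecules of the two sides at B3LYP-D3(BJ)/def2-SVP in the gas phase. In the same order of levels, next comes a reaction energy of -31.6 kcal/mol in electronic energy between the separate, relaxed molecules of the two sides at PBE0-D3(BJ)/def2-TZVP//B3LYP-D3(BJ)/def2-SVP in the gas phase. After that stands a reaction energy of -34.3 kcal/mol in electronic energy between the separate, relaxed molecules of the two sides at ωB97X-D/def2-SVP//B3LYP-D3(BJ)/def2-SVP in the gas phase. The series closes with a reaction energy of -32.6 kcal/mol in electronic energy between the separate, relaxed molecules of the two sides at ωB97X-D/def2-TZVP//B3LYP-D3(BJ)/def2-SVP in the gas phase.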